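`C[C:8](=O)[O:3]/[CH:1]=[N:4]/c1ccc([N+](=O)[O-])cc1>>C[C:8](=O)[N:4](c1ccc([N+](=O)[O-])cc1)[CH:1]=[O:3]`

`CC(C)/[N:4]=[CH:1]/[O:3][C:8](C)=O>>CC(C)[N:4]([C:8](C)=O)[CH:1]=[O:3]`

The two reactions shown share their class: either one, taken from left to right as drawn, is a Mumm rearrangement.

The single change between the two structures is the group on N4: a 4-nitrophenyl ring in the 4-nitrophenyl member, an isopropyl group in the isopropyl member. On the left-hand side of each reaction stands one molecule in which an acetyl group, with C8 as its carbonyl carbon, is bonded through O3 to C1, and C1 bears one hydrogen and is joined to N4. On the right-hand side stands one molecule with N4 at its centre, carrying the changed group, the acetyl group through C8, and a formyl group made up of C1 and O3.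

In both members, N4-C8 forms and O3-C8 breaks. C1-N4 drops to a single bond, and C1-O3 rises to a double bond.

The changed group sits directly on N4, an atom whose bonds change, on both sides of the reaction. In the 4-nitrophenyl member a ring carbon is bonded to N4, and the nitro group stands further off, on the ring carbon opposite. In the isopropyl member the atom bonded to N4 is the central carbon of the group, which carries two methyl groups. On both sides, N4 alone stands between the changed group and C1. Between the changed group and C8 stand N4, C1 and O3 on the left-hand side, and N4 alone on the right-hand side.

In the solvent model no structure is relaxed again: reactants and products stand as optimised in the gas phase; both reaction energies are defined alike: the difference between the reactant and the product, each at its lowest located minimum, with the left-hand side subtracted; two reaction energies within 1.0 kcal/mol of each other are too close to call; otherwise the more negative one is named as the lower; what is compared throughout is the electronic reaction energy at B3LYP-D3(BJ)/def2-SVP.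

In the gas phase the reaction energy of the 4-nitrophenyl member is -11.3 kcal/mol and that of the isopropyl member -16.6 kcal/mol; the difference comes to 5.3 kcal/mol, and the lower value belongs to the isopropyl member.

In a conductor-like polarizable continuum model of toluene the 4-nitrophenyl member shows a reaction energy of -12.2 kcal/mol, the isopropyl member one of -17.0 kcal/mol: a difference of 4.8 kcal/mol, and the isopropyl member lies lower.

On paper, the isopropyl member's reaction forwards and the 4-nitrophenyl member's backwards add up to an exchange, whose energy is the isopropyl member's reaction energy less the 4-nitrophenyl member's.

From the gas phase to the conductor-like model of toluene, -0.9 kcal/mol is the shift of the 4-nitrophenyl member's reaction energy and -0.4 kcal/mol that of the isopropyl member's; the difference reads -5.3 kcal/mol in the gas phase and -4.8 kcal/mol in the conductor-like model of toluene and so changes by 0.5 kcal/mol.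

For this class the count runs over 136 pairs, which draw on 109 reactions: the median shift of a reaction energy is 0.5 kcal/mol in size, the median change of a difference 0.3 kcal/mol; eight in ten differences change by 0.6 kcal/mol or less; 96 pairs can be ranked in the gas phase, and in the conductor-like model of toluene the ranking is unchanged in 93, reversed in none and lost, as too close, in 3; this pair is part of that count.

For one more pair from the class, take the difference in the conductor-like model of toluene to be its value in the gas phase: within 0.6 kcal/mol of that value eight times out of ten; the lower member stays the lower in 93 of 96 pairs that can be ranked; one reaction energy alone shifts by 0.5 kcal/mol in the median, more than the 0.3 kcal/mol of a difference but short of double; the 0.6 kcal/mol reflects how the differences scatter, not how accurate the continuum model is.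

For this pair the rule is off by 0.5 kcal/mol, a miss within the 0.6 kcal/mol that covers eight pairs in ten; and the isopropyl member keeps the lower reaction energy from the gas phase to the conductor-like model of toluene.

How often such an estimate holds was counted on some computed cases of the class; for further cases it may hold less often.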